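What happens to this five-membered sulfur ring, bond by bond, and how high is the barrier on the way?

That is a good thing to work out with a pencil, so let us start with the groups in the drawing, `COC(=O)C[C:2]1=[CH:4][C@H:6](C)[S:1](=O)(=O)[CH2:7]1`. S1 carries two oxygens and is attached to the rest of the ring through C6 and C7 alone. C6 bears a methyl group and one hydrogen, while C7 is a plain methylene. Next to C6 stands C4, and C4 is joined by the ring double bond to C2. C2 bears the side chain, a methylene linked to a methyl ester group. The ring has five members: S1, C6, C4, C2 and C7.

Now put both sides of the arrow next to each other. The whole step as drawn is `COC(=O)C[C:2]1=[CH:4][C@H:6](C)[S:1](=O)(=O)[CH2:7]1>>COC(=O)C[C:2](/[CH:4]=[CH:6]\C)=[CH2:7].O=[S:1]=O`. As drawn, from left to right, this step is a cheletropic loss of sulfur dioxide from a 3-sulfolene to a diene.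

Ask which atoms lose a partner. Comparing the two sides, C6-S1 and C7-S1 break, so two bonds break and none forms. S1 leaves with its two oxygens as a separate molecule. Then read the four carbons as a chain: C6, C4, C2, C7. C6-C4 rises to a double bond, C2-C7 rises to a double bond, and C4-C2 drops to a single bond. The methyl group stays on C6, and the side chain stays on C2.

Let us reason forward as a forecaster did, from the drawing alone. The forecaster reasoned that C6 is a secondary carbon with a methyl group, so the bond from C6 to sulfur should be the weaker one. It expected developing charge or radical character to be better stabilized at C6 than at the plain methylene C7. From this the forecaster concluded that C6-S1 should change before C7-S1. The forecaster pictured one stage, with one transition state and no intermediate. The forecaster argued that the cost should be paid by stretching the two carbon-sulfur bonds with no new bond to help. It reasoned that the step should be uphill in electronic energy, so the transition state should sit late. It expected both carbon-sulfur distances to be long by then. For the barrier the forecaster expected a value typical of parent ring sulfones, slightly lowered by the methyl group on C6.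

With those expectations written down, we can walk the path and test them one at a time. What follows is electronic energy at B3LYP-D3(BJ)/def2-SVP in the gas phase wherever nothing else is named, with each barrier counted from the minimum at the reactant end of the path. Bond orders are Wiberg bond orders in the IAO basis and charges are IAO charges.

The things to watch are the lengths and bond orders of C6-S1 and C7-S1. 50% into the stretch of the path in which the bonds change, the electronic energy at B3LYP-D3(BJ)/def2-SVP in the gas phase stands at 20.7 kcal/mol above the minimum at the reactant end of the path; C6-S1 is 2.43 Å long (bond order 0.30), C7-S1 is 2.22 Å long (0.41). Take those values with you, because we shall need them again.

Where on this stretch does the transition state lie? The transition state comes at 54% of the stretch of the path in which the bonds change. The blind forecast that the transition state would be late does not hold: judged by how far the bond changes have come, the transition state is central.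

How high is that saddle point? The calculation gives a barrier of 20.8 kcal/mol in electronic energy above the minimum at the reactant end of the path at B3LYP-D3(BJ)/def2-SVP in the gas phase. Beside it stands a barrier of 36.7 kcal/mol in electronic energy above the minimum at the reactant end of the path at ωB97M-V/def2-TZVP//B3LYP-D3(BJ)/def2-SVP in the gas phase. As for the height, the blind forecast of 33.0 kcal/mol for the barrier in electronic energy above the minimum at the reactant end of the path at B3LYP-D3(BJ)/def2-SVP in the gas phase lies 12.2 kcal/mol over the calculated value.

Your next question should be whether the two carbon-sulfur bonds change together or one after the other. In the calculation, C6-S1 reaches half of its change at 42% of the stretch of the path in which the bonds change, and C7-S1 reaches half of its change at 53% of that stretch. Concerning the sequence, the blind forecast that C6-S1 would change before C7-S1 along the path has the numbers leaning its way: they put C6-S1 ahead, though not by enough on every measure for a firm call. On the shape of the path, the forecast that the path would run in one stage holds: along the path the bonds change in one stage.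

Now go past the saddle point and look at the same two bonds again. 75% into the stretch of the path in which the bonds change, the electronic energy at B3LYP-D3(BJ)/def2-SVP in the gas phase stands at 16.9 kcal/mol above the minimum at the reactant end of the path; C6-S1 is 2.66 Å long (bond order 0.11), C7-S1 is 2.49 Å long (0.18). The point at 75% of that stretch is not the path's end: its energy stands 16.1 kcal/mol above the minimum at the product end of the path. The step comes out with a 0.8 kcal/mol reaction energy in electronic energy between the minima at the two ends of the path at B3LYP-D3(BJ)/def2-SVP in the gas phase. With the geometries unchanged, a better level, ωB97M-V/def2-TZVP, gives this step a reaction energy of +15.0 kcal/mol.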